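`[CH:1]#[N+:5][NH-:8].CC(C)C[C:4]1=[CH:2]CCC1`

Start with the alkene partner. Its double bond joins C4 and C2. C4 carries an isobutyl group through that group's methylene end, and its third neighbour is a ring methylene. C2 carries one hydrogen and a ring methylene. The carbon ring of this partner holds five atoms, three of them methylene groups.

The other partner is a chain of three heavy atoms, C1, N5 and N8. C1 carries one hydrogen and is joined to N5 by a triple bond. N5 bears a positive formal charge, and N8 bears one hydrogen and a negative formal charge. No further group stands on this partner.

Drawn with its labels, the step is `[CH:1]#[N+:5][NH-:8].CC(C)C[C:4]1=[CH:2]CCC1>>CC(C)C[C@:4]12CCC[C@H:2]1[CH:1]=[N:5][NH:8]2`.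

The step drawn here, read from left to right, is a 1,3-dipolar cycloaddition of a nitrile imine to an alkene.

Two bonds form, C1-C2 and N8-C4, and they close a new ring through C1, N5, N8, C4 and C2. That ring shares C2 and C4 with the carbon ring. C2-C4 drops to a single bond. C1-N5 is triple on the left and double on the right, where N5 and N8 carry no formal charges. On the right C4 has four neighbours, the isobutyl group, N8, C2 and a ring methylene, and C2 keeps its hydrogen.

The calculation now takes over from the drawing. The setting, unless another is named: electronic energy, B3LYP-D3(BJ)/def2-SVP, the gas phase, with a barrier measured from the complex of the two partners. By bond order is meant the Wiberg bond order in the IAO basis.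

The atoms to look at are C1 and C2, and N8 and C4. How far apart do they stand near the start of the stretch in which the bonds change? At 2% of the stretch of the path in which the bonds change, the electronic energy at B3LYP-D3(BJ)/def2-SVP in the gas phase is 6.4 kcal/mol above the complex of the two partners, with C1-C2 at 2.63 Å (bond order 0.06), N8-C4 at 2.73 Å (0.05).

With those two pairs in view, the transition state comes next. Where does it lie on the path? The transition state lies at 28% of the stretch of the path in which the bonds change.

How high does it stand? The calculation gives a barrier that comes to 10.4 kcal/mol above the complex of the two partners, in electronic energy at B3LYP-D3(BJ)/def2-SVP in the gas phase. Beside it stands a barrier that comes to 12.8 kcal/mol above the complex of the two partners, in electronic energy at ωB97M-V/def2-TZVP//B3LYP-D3(BJ)/def2-SVP in the gas phase.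

What lengths and bond orders do C1-C2 and N8-C4 have at the transition state? At 28% of the stretch of the path in which the bonds change, the electronic energy at B3LYP-D3(BJ)/def2-SVP in the gas phase is 10.4 kcal/mol above the complex of the two partners, with C1-C2 at 2.27 Å (bond order 0.27), N8-C4 at 2.51 Å (0.18).

From the point at 28% of that stretch the energy has 66.6 kcal/mol yet to fall to the minimum at the product end of the path. The step has a reaction energy of -56.2 kcal/mol between the minima at the two ends of the path, in electronic energy at B3LYP-D3(BJ)/def2-SVP in the gas phase.

Is the transition state early or late? Early or late is judged here by the bond orders: on average the two forming bonds have come 23% of their way at the transition state (early under 40%, late over 60%), which makes it early; the place on the way, in per cent of the stretch, is a second measure.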